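`Cc1cc[c:6]([NH:5][C:4]([c:3]2c(F)cc(C(F)(F)F)c[cH:1]2)=[O:7])c(-c2ccc(F)cc2)n1`

I start at C4. It holds O7 through a carbonyl link, and it holds C3 of a benzene ring. That ring carries a fluorine on an ortho carbon and a trifluoromethyl group para to C3. C1, the other ortho carbon, carries a hydrogen. N5 is the remaining neighbour of C4. It holds H5 and C6. C6 belongs to a pyridine ring. The next ring carbon bears a para-fluorophenyl group, and a methyl group sits on the far side of the ring nitrogen.

`Cc1cc[c:6]([NH:5][C:4]([c:3]2c(F)cc(C(F)(F)F)c[cH:1]2)=[O:7])c(-c2ccc(F)cc2)n1`

The moving part is C4-N5. No bond forms or breaks: this is a rotation about the bond from carbon to nitrogen in an N-aryl amide. Before any numbers, I note where they come from. OrbMol v2 (a neural network potential) yielded both energies and geometries.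

A blind forecast came first; it saw a note on the starting form, the drawing and the kind of step, and no number. The forecaster reasoned that C4-N5 was an amide bond with partial double character, so the turn had to break the donation of the lone pair on N5 into the carbonyl, with N5 pyramidalising and the bond relaxing towards a single bond at the saddle. It took the start for the usual arrangement of a secondary amide, further stabilised by a weak contact between H5 and the ortho fluorine, which the turn had to give up. It judged that the benzoyl ring competed slightly for carbonyl conjugation, while its electron-poor character made C4 more demanding and tended to hold the amide resonance. The pyridine ring could have drawn on the lone pair and weakened the bond, but the forecaster reasoned that its ortho fluorophenyl group twisted that ring out of the amide plane, which kept this competition small and the barrier moderately high. Crowding between the ortho-substituted rings, it thought, raised the start slightly yet also affected the saddle. With nothing in the gas phase to favour the polar planar form, it put a figure on the barrier and on the stretch of the axis at the saddle.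

Now the calculation. Where is the top? Counting starts at the first minimum, with gas-phase electronic energy. I find a saddle point 16.4 kcal/mol above the start. The path began from one initial conformer. The guess of 17.5 kcal/mol for the barrier came out 1.1 kcal/mol too high. And the far end? The step ends 1.0 kcal/mol above its start. I also note 15.4 kcal/mol for the reverse step.

Next I trace the turn atom by atom. In the form it leaves C6 stands on the side of O7, and in the form it reaches H5 does. The torsion angle O7-C4-N5-H5 runs from about 180° through 68° at the transition state to about 10°. The torsion O7-C4-N5-C6 is about 10° in the form it leaves, -62° in the transition structure and about -175° in the form it reaches. At the saddle point C6 and H5 straddle the carbonyl plane and lean toward O7.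

Now the bonds around C4. C4-N5 is 1.36 Å in the form it leaves, 1.44 Å in the transition structure and 1.36 Å in the form it reaches. On the axis at the transition state the forecaster offered 1.43 Å, which is 0.01 Å too short. At the transition state C4-O7 is 1.20 Å; it is 1.21 Å in the form it leaves and 1.21 Å in the form it reaches. C4-C3 measures 1.49 Å at the saddle point, against 1.51 Å in the form it leaves and 1.50 Å in the form it reaches.

How does the centre of the turn behave? The angle sum at N5 goes from 359° in the form it leaves to about 340° in the transition structure and to 360° in the form it reaches.

The neighbours join in. A turn about C6-N5 comes with the motion. C4-C3 turns as well on the way. In the form it leaves the departure from flat about C4-C3 is about 10°, at the transition state about 30°, in the form it reaches about 50°.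

A word on the numbers. OrbMol v2 imitates ωB97M-V with def2-TZVPD. A word on the path. Just one of the two paths over the top was calculated.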